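As drawn, the 2-furyl member is `O=[C:5]1[O:6][C@H:8]2[CH:4]=[CH:7][C@:9]1(C(F)(F)F)[C:1](c1ccco1)=[CH:2]2` and the trifluoromethyl member is `O=[C:5]1[O:6][C@@H:8]2[CH:4]=[CH:7][C@@:9]1(C(F)(F)F)[C:1](C(F)(F)F)=[CH:2]2`. Both are bridged bicyclic lactones with the same skeleton. In each, C9 carries a trifluoromethyl group and is bonded to the carbonyl carbon C5, to C7 and to C1. C8 carries the lactone oxygen O6 and is bonded to C4 and C2. The double bonds of the skeleton are drawn between C1 and C2 and between C4 and C7. The reaction, written for the 2-furyl member, is `O=[C:5]1[O:6][C@H:8]2[CH:4]=[CH:7][C@:9]1(C(F)(F)F)[C:1](c1ccco1)=[CH:2]2>>O=[C:5]=[O:6].FC(F)(F)[c:9]1[cH:7][cH:4][cH:8][cH:2][c:1]1-c1ccco1`. Two bonds break, C9-C5 and C8-O6. O6-C5, drawn single in the lactone, rises to a double bond in the carbon dioxide that leaves, and the six carbons C1, C2, C4, C7, C8 and C9 end up in a benzene ring.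

The one change is the group on C1: a 2-furyl ring in one member, a trifluoromethyl group in the other. C1 is an end of neither breaking bond. It stands next to C9, which loses its bond to C5.

The forecaster reasoned that C9 would acquire partial radical or cationic character during the loss of that bond. It thought that a 2-furyl ring on C1 would conjugate with the delocalized system developing across C9, C1 and C2, which is probably mistaken: on the middle carbon of that allyl unit, the ring is only cross-conjugated and cannot delocalize a radical or charge at C9. From its premise, the forecaster reasoned that this conjugation would lower the transition state by more than the reactant, since the delocalized system would appear only as the bond to C5 lengthened. The forecaster argued that a trifluoromethyl group on C1 would offer no such donation. It judged that the two neighbouring trifluoromethyl groups would suffer a penalty in the flattening ring, and that part of it would be felt at the transition state. The forecaster expected the 2-furyl member to have the lower barrier, with a definite gap between the two.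

The level is ωB97M-V/def2-TZVP//B3LYP-D3(BJ)/def2-SVP in the gas phase and the energies are given in electronic energy, unless something else is named; a barrier is counted from the reactant at its lowest located minimum. As to the direction, the blind forecast that the 2-furyl member would have the lower barrier holds: the barrier in electronic energy above the reactant at its lowest located minimum at ωB97M-V/def2-TZVP//B3LYP-D3(BJ)/def2-SVP in the gas phase for the trifluoromethyl member, 20.0 kcal/mol, is higher than that for the 2-furyl member, 18.9 kcal/mol. The blind forecast of 2.5 kcal/mol for the gap by which the 2-furyl member would lie below the other, both barriers taken in electronic energy above the reactant at its lowest located minimum at ωB97M-V/def2-TZVP//B3LYP-D3(BJ)/def2-SVP in the gas phase, came out 1.4 kcal/mol too large, which counts as a hit. Set side by side, the barrier in electronic energy above the reactant at its lowest located minimum at ωB97M-V/def2-TZVP//B3LYP-D3(BJ)/def2-SVP in the gas phase of the 2-furyl member lies 1.1 kcal/mol below that of the trifluoromethyl member.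

The bond at C9, the neighbour of C1, is the one to ask about at the saddle point. C9-C5 at the transition state of the 2-furyl member, 1.79 Å, is shorter than that bond at the transition state of the trifluoromethyl member, 1.83 Å. The other breaking bond is C8-O6, and the two distances of each member belong together: the calculation has 1.79 Å for C9-C5 and 1.91 Å for C8-O6 at the transition state of the 2-furyl member, beside 1.83 Å for C9-C5 and 1.88 Å for C8-O6 at the transition state of the trifluoromethyl member. The bond orders are of Wiberg's kind, in the IAO basis, at B3LYP-D3(BJ)/def2-SVP. The two members are about the same in the C8-O6 distance and the mean share of their change in bond order that the two breaking bonds have made, all at the transition state. Within the one member, C8-O6 is further along than C9-C5 at the transition state of the 2-furyl member. On how evenly the two bonds change, the synchronicity at the transition state of the trifluoromethyl member, 0.83, is larger than that at the transition state of the 2-furyl member, 0.73. At the end of the step, with carbon dioxide and the benzene ring apart, the reaction energy in electronic energy between the separate, relaxed molecules of the two sides at ωB97M-V/def2-TZVP//B3LYP-D3(BJ)/def2-SVP in the gas phase for the trifluoromethyl member, -47.0 kcal/mol, is lower than that for the 2-furyl member, -45.6 kcal/mol. For comparison, the barrier in electronic energy above the reactant at its lowest located minimum at B3LYP-D3(BJ)/def2-SVP in the gas phase for the trifluoromethyl member, 15.0 kcal/mol, is higher than that for the 2-furyl member, 13.5 kcal/mol.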